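Let us put on the board what the forecaster could see, and what not. It had the two drawn structures, the list of bonds that change, and the method; it had no energy, no length and no bond order from the calculation. The starting molecule is `O=[CH:3][N:5](O)N[CH:7]=[O:8]`, and what comes out is `O=[CH:3][O:8][C@@H:7]1N[N:5]1O`.

We read the drawings ourselves for a moment. N5 carries a hydroxyl group, the formyl carbon C3, and the neighbouring nitrogen. That neighbouring nitrogen carries the other formyl group, whose carbon is C7 and whose oxygen is O8. In the product C3 sits on O8, so N5-C3 breaks and C3-O8 forms. N5-C7 forms as well, and with it a three-membered ring closes, made of N5, the other nitrogen and C7. C7-O8 drops to a single bond. The reacting atoms N5, C3, O8 and C7 make up a ring of four atoms at the transition state.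

Now the forecaster's line of thought. The forecaster pictured a formyl group migrating from nitrogen to oxygen while N5 swings onto C7. It reasoned that C3 would have to sit bridged between N5 and O8 during that approach. The forecaster judged that the product should lie well above the reactant in energy, since two amide-like groups would be traded for a formate ester on a small nitrogen-nitrogen ring. From that it expected a high barrier, and it expected the saddle point to be pushed toward the product side. At such a saddle point, the forecaster argued, the new bond from C3 to O8 should already be developed yet still stretched beyond an ester bond. The bond from N5 to C3 should likewise be stretched beyond an amide bond, since the forecaster thought the nitrogen would already be committing to C7. The hydroxyl group on N5 was thought to ease the attack on C7, but the forecaster assumed that it would do little for the barrier.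

We turn to the optimised geometry and walk round the ring of reacting atoms. The breaking bond starts with N5-C3 at 1.39 Å at the reactant end of the path. At the saddle point we find N5-C3 at 1.72 Å at the transition state. For this bond, the forecast of 1.80 Å for N5-C3 was 0.08 Å too long, which counts as a hit. Across the ring, the optimised structure has C3-O8 at 1.85 Å, on its way to C3-O8 at 1.35 Å at the product end of the path. The blind forecast of 1.80 Å for C3-O8 at the transition state was 0.05 Å too short, which counts as a hit. The ring-closing contact is the third one to look at, and the saddle point shows N5-C7 at 1.48 Å.

Which motion carries the molecule over the top? The saddle point has a single imaginary frequency of 307i cm-1, and of the stretching of the three forming and breaking bonds in the imaginary mode, C3-O8 makes up 72%. Beside that, of the stretching of the three forming and breaking bonds in the imaginary mode, N5-C3 makes up 26%, and of the stretching of the three forming and breaking bonds in the imaginary mode, N5-C7 makes up 3%.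

Next we ask how high the saddle point lies. A word on conventions: what follows is electronic energy at M06-2X/def2-TZVP on geometries from B3LYP-D3(BJ)/def2-SVP in the gas phase wherever nothing else is named, with each barrier counted from the minimum at the reactant end of the path. The two ends of the path are separated by a reaction energy of 23.3 kcal/mol in electronic energy between the minima at the two ends of the path at M06-2X/def2-TZVP//B3LYP-D3(BJ)/def2-SVP in the gas phase. The climb itself comes out as a barrier of 63.4 kcal/mol in electronic energy above the minimum at the reactant end of the path at M06-2X/def2-TZVP//B3LYP-D3(BJ)/def2-SVP in the gas phase. On the height of the climb, the blind forecast of 50.0 kcal/mol for the barrier in electronic energy above the minimum at the reactant end of the path at M06-2X/def2-TZVP//B3LYP-D3(BJ)/def2-SVP in the gas phase was 13.4 kcal/mol too low.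

What remains is where on the path the saddle point sits, and for that we need bond orders; by bond order is meant the Wiberg bond order in the IAO basis, by charge the IAO charge, at B3LYP-D3(BJ)/def2-SVP. Bond by bond, N5-C7 stands at 82% of its change in bond order at the transition state, while N5-C3 stands at 49% of its change in bond order. For the new bond to oxygen, C3-O8 stands at 38% of its change in bond order. We also note that at the transition state, N5-C7 is further along than N5-C3, and at the transition state, C3-O8 is less advanced than N5-C7. Over the whole set, the three forming and breaking bonds have made 56% of their change in bond order on average at the transition state. As to the place of the saddle point, the blind forecast that the transition state would be late does not hold: the saddle point is central.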